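Start with the drawing. One partner is `[CH:1]#[N+:6][O-:4]`: C1 carries a hydrogen and is triply bonded to N6, N6 carries a formal plus charge, and O4 sits on N6 with a formal minus charge. The other partner is a ring of six carbons with two ring carbonyl groups, one acetyl group and two ring double bonds. Labelled on one double bond it is `CC(=O)[C:2]1=[CH:5]C(=O)C=CC1=O`: C2 bears the acetyl group and sits next to a ring carbonyl carbon, while C5 bears a hydrogen and sits next to the other ring carbonyl carbon. Labelled on the other double bond it is `CC(=O)C1=CC(=O)[CH:7]=[CH:9]C1=O`: C7 and C9 each bear a hydrogen. The carbonyl carbon beside C9 is also bonded to the acetyl-bearing carbon, and the one beside C7 is also bonded to the hydrogen-bearing carbon of the other double bond.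

Now the fork. C1 and O4 have to land on the two carbons of one double bond, and that can happen four ways. Path 3, as drawn, is `[CH:1]#[N+:6][O-:4].CC(=O)C1=CC(=O)[CH:7]=[CH:9]C1=O>>CC(=O)C1=CC(=O)[C@H:7]2[CH:1]=[N:6][O:4][C@H:9]2C1=O`: C1-C7 and O4-C9 form, C7-C9 drops to a single bond, and C1-N6 drops from a triple to a double bond, as it does on every path. Path 4 uses the same double bond the other way round: C1-C9 and O4-C7 form, giving `CC(=O)C1=CC(=O)[C@H:7]2[O:4][N:6]=[CH:1][C@H:9]2C1=O`. Path 1 forms C1-C2 and O4-C5, giving `CC(=O)[C@:2]12[CH:1]=[N:6][O:4][C@H:5]1C(=O)C=CC2=O`. Path 2 forms C1-C5 and O4-C2, giving `CC(=O)[C@:2]12[O:4][N:6]=[CH:1][C@H:5]1C(=O)C=CC2=O`. On both of these, C2-C5 drops to a single bond, and the acetyl-bearing carbon ends up with four non-hydrogen neighbours. On paths 3 and 4 the acetyl-bearing double bond stays double as drawn.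

Open questions: which double bond, and which way round? How high is each barrier?

Each transition state has the reacting atoms in a ring of five atoms. Paths 1 and 2 are both s-cis there: the oxygen of the exocyclic carbonyl group on C2 lies on the same side of its bond to C2 as the double bond C2-C5.

Before any bond talk: charges are IAO charges and bond orders are Wiberg bond orders in the IAO basis, at B3LYP-D3(BJ)/def2-SVP. How far has each new bond come? Take C7-C9 with C1 at C7: C1-C7 has made 34% of its change in bond order at the transition state of path 3, and O4-C9 has made 24% of its change in bond order. Now C2-C5 with C1 at C2: C1-C2 has made 31% of its change in bond order at the transition state of path 1, and O4-C5 has made 29% of its change in bond order. Back to C7-C9 the other way round: C1-C9 has made 34% of its change in bond order at the transition state of path 4, and O4-C7 has made 24% of its change in bond order. Then C2-C5 the other way round: C1-C5 has made 35% of its change in bond order at the transition state of path 2, and O4-C2 has made 18% of its change in bond order. And where do these saddle points stand along the paths? The transition state is early in all four paths.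

Now the heights. The level is ωB97M-V/def2-TZVP//B3LYP-D3(BJ)/def2-SVP in the gas phase, the energies are given in electronic energy and a barrier is counted from the separated molecules, unless something else is named. In rising order of the barrier in electronic energy above the separated molecules at ωB97M-V/def2-TZVP//B3LYP-D3(BJ)/def2-SVP in the gas phase: path 2, 6.9 kcal/mol; path 3, 10.2 kcal/mol, and path 1, 10.3 kcal/mol, and path 4, 11.1 kcal/mol, about the same. Between them the four paths span a range of 4.2 kcal/mol between the lowest and the highest value of the barrier in electronic energy above the separated molecules at ωB97M-V/def2-TZVP//B3LYP-D3(BJ)/def2-SVP in the gas phase in the series.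

Path 2 is favoured over path 3, of the paths computed. The gap in question: the barrier in electronic energy above the separated molecules at ωB97M-V/def2-TZVP//B3LYP-D3(BJ)/def2-SVP in the gas phase of path 2 lies 3.3 kcal/mol below that of path 3. Set beside path 1, the barrier in electronic energy above the separated molecules at ωB97M-V/def2-TZVP//B3LYP-D3(BJ)/def2-SVP in the gas phase of path 1 lies 3.4 kcal/mol above that of path 2. Set beside path 4, the barrier in electronic energy above the separated molecules at ωB97M-V/def2-TZVP//B3LYP-D3(BJ)/def2-SVP in the gas phase of path 2 lies 4.2 kcal/mol below that of path 4.

What sets the saddle points apart? Which of the two new bonds on path 2 has come further? At the transition state of path 2, O4-C2 is less advanced than C1-C5.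

Then the charges on the ring carbons that meet C1 and O4. One saddle point carries -0.18 e on C7 at the transition state of path 3 and -0.14 e on C9. Next come -0.11 e on C2 at the transition state of path 1 and -0.10 e on C5. Next again come -0.18 e on C9 at the transition state of path 4 and -0.14 e on C7. Then come -0.15 e on C5 at the transition state of path 2 and -0.07 e on C2.

What about the far end of each path, the drawn products? In rising order of the reaction energy in electronic energy between the separate, relaxed molecules of the two sides at ωB97M-V/def2-TZVP//B3LYP-D3(BJ)/def2-SVP in the gas phase: path 2, -44.1 kcal/mol; path 3, -41.6 kcal/mol, and path 1, -40.9 kcal/mol, and path 4, -40.7 kcal/mol, about the same.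

One pair of figures to keep beside all this: the same structures also give a 2.2 kcal/mol barrier in electronic energy above the separated molecules at B3LYP-D3(BJ)/def2-SVP in the gas phase on path 2. Next to it stands a 6.1 kcal/mol barrier in electronic energy above the separated molecules at B3LYP-D3(BJ)/def2-SVP in the gas phase on path 3.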